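Start with the drawing: `O=C1CC[N+:1](=[CH2:5])[N-:2]1.C[C:7]#[C:6]c1cc(F)cc(F)c1>>C[C:7]1=[C:6](c2cc(F)cc(F)c2)[N:2]2C(=O)CC[N:1]2[CH2:5]1`. That is the 3,5-difluorophenyl member, and the other member is `O=C1CC[N+:1](=[CH2:5])[N-:2]1.C[C:7]#[C:6]CC#N>>C[C:7]1=[C:6](CC#N)[N:2]2C(=O)CC[N:1]2[CH2:5]1`. Both share the ring partner `[CH2:5]=[N+:1]1CCC(=O)[N-:2]1`. Its methylene end C5 is double-bonded to the positively charged N1, and N2 next to it carries the formal negative charge and is joined to the ring carbonyl. On the alkyne, C7 carries a methyl group in both members. C6 carries the group that changes: a 3,5-difluorophenyl ring in `C[C:7]#[C:6]c1cc(F)cc(F)c1`, a cyanomethyl group in `C[C:7]#[C:6]CC#N`. C5-C7 forms and N2-C6 forms in the same step, C6-C7 drops to a double bond, and C5-N1 drops to a single bond. So the varied group stands directly on an atom that gains a bond.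

From these structures the forecaster reasoned that the aryl ring would conjugate with the triple bond. It expected that ring to spread out charge or spin building at C6. It also expected the two fluorines to lower the acceptor orbital of the alkyne. The forecaster thought the cyano group could pull only through one saturated carbon. That alkyne should act like one with two plain alkyl groups, a sluggish partner. The forecaster concluded that the 3,5-difluorophenyl member would have the lower barrier, and it guessed a size for the gap as well.

The setting, unless another is named: electronic energy, ωB97M-V/def2-TZVP//B3LYP-D3(BJ)/def2-SVP, the gas phase, with a barrier measured from the complex of the two partners. On the direction of the effect, the blind forecast that the 3,5-difluorophenyl member would have the lower barrier holds: the barrier in electronic energy above the complex of the two partners at ωB97M-V/def2-TZVP//B3LYP-D3(BJ)/def2-SVP in the gas phase for the cyanomethyl member, 20.6 kcal/mol, is higher than that for the 3,5-difluorophenyl member, 18.7 kcal/mol. In the calculation, the barrier in electronic energy above the complex of the two partners at ωB97M-V/def2-TZVP//B3LYP-D3(BJ)/def2-SVP in the gas phase of the 3,5-difluorophenyl member lies 1.9 kcal/mol below that of the cyanomethyl member. As for the size of that gap, the blind forecast of 2.5 kcal/mol for the gap by which the 3,5-difluorophenyl member would lie below the other, both barriers taken in electronic energy above the complex of the two partners at ωB97M-V/def2-TZVP//B3LYP-D3(BJ)/def2-SVP in the gas phase, came out 0.6 kcal/mol too large, which counts as a hit.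

Now the transition state of each member. By bond order is meant the Wiberg bond order in the IAO basis, by charge the IAO charge, at B3LYP-D3(BJ)/def2-SVP. The varied group stands on C6. The bonds to ask about are N2-C6, at that carbon, and C5-C7, at the carbon with the methyl group. C5-C7 is further along than N2-C6 at the transition state of the 3,5-difluorophenyl member. Evenness of the two new bonds next: the synchronicity at the transition state of the 3,5-difluorophenyl member, 0.60, is smaller than that at the transition state of the cyanomethyl member, 0.79. Position along the path: the transition state is early in both members. The two members are about the same in the mean share of their change in bond order that the two forming bonds have made, the charge on C5, the charge on N2, the charge on C7 and the charge on C6, all at the transition state.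

Then the end of the step: the reaction energy in electronic energy between the minima at the two ends of the path at ωB97M-V/def2-TZVP//B3LYP-D3(BJ)/def2-SVP in the gas phase for the cyanomethyl member, -47.8 kcal/mol, and that for the 3,5-difluorophenyl member, -48.6 kcal/mol, are about the same.

One last check on the two members. The 3,5-difluorophenyl member has a barrier for the 3,5-difluorophenyl member of 14.9 kcal/mol in electronic energy above the complex of the two partners at B3LYP-D3(BJ)/def2-SVP in the gas phase. The cyanomethyl member has a barrier for the cyanomethyl member of 17.3 kcal/mol in electronic energy above the complex of the two partners at B3LYP-D3(BJ)/def2-SVP in the gas phase.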